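`O=C[C@H:9]1[CH2:1][C:7](c2ccccc2)=[N:5]1`

A phenyl group sits on C7 and a formyl group on C9, and these two carbons are separated in the ring by C1 on one side and N5 on the other. The reactant `O=C[C@H:9]1[CH2:1][C:7](c2ccccc2)=[N:5]1` is a four-membered ring that runs from N5 to C7, on to C1, on to C9 and back to N5. C7 is doubly bonded to N5 and carries no hydrogen; its three neighbours are N5, C1 and a carbon of the phenyl ring. C1 is a methylene group with two hydrogens and no other substituent, and it links C7 and C9. N5 carries no hydrogen or substituent and has just its two ring neighbours. C9 bears one hydrogen, the formyl group, C1 and N5: four different neighbours, which make C9 the one stereogenic centre of the molecule. All four ring atoms take part in the bond changes, and the phenyl and formyl groups stand directly on two of them.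

In the step to `O=C/[CH:9]=[N:5]/[C:7](c1ccccc1)=[CH2:1]`, C1-C9 breaks and the ring becomes an open chain. In the same step, C1-C7 rises to a double bond, N5-C9 rises to a double bond, and C7-N5 drops to a single bond. The four former ring atoms now form a chain that runs from C1 through C7 and N5 to C9, with two double bonds joined by a central single bond. The product has no stereogenic carbon. C1 is a terminal methylene group with both its hydrogens. The phenyl group stays on C7, between that methylene end and N5. The formyl group stays on C9, which keeps its one hydrogen and ends the chain at the nitrogen-bonded carbon.

As drawn, this reaction is a four-electron ring opening of a 1-azetine; a card of that class is counted over 34 such reactions that we have computed ourselves, each with a path that joins its two ends; all of them are computed here along the path that forms the new stereogenic double bond in the (E) form, and start from a 2-phenyl-1-azetine with a group at position 4 or a 1-azetine with a group at position 3. Energies are electronic energies at ωB97M-V/def2-TZVP//B3LYP-D3(BJ)/def2-SVP in the gas phase; a barrier counts from the minimum at the reactant end of the path. The card's median barrier is 33.6 kcal/mol, and eight of ten of its barriers lie between 27.8 kcal/mol and 36.4 kcal/mol. With each member left out in turn, the median of the others misses its barrier by 2.9 kcal/mol on the mean and comes within two kcal/mol for 41% of them. This reaction's own estimate, made without it, is 33.4 kcal/mol. Computed for this reaction itself, the barrier is 35.4 kcal/mol. Against the card's middle eight tenths this barrier lies inside the span. The estimate missed by 2.0 kcal/mol, too low; that is smaller than the card's mean error of 2.9 kcal/mol. At the saddle point, for C1-C9 eight of ten of the card's reactions have 2.08 Å to 2.12 Å, the card estimates 2.10 Å, and the calculation gives 2.11 Å. As judged by how far its bonds have changed, the saddle point is central.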